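`CC(=O)[N-:6]/[N+:5](C)=[N:9]/C.CO/[CH:3]=[CH:8]/C`

An acetyl group sits on N6 of the azimine `CC(=O)[N-:6]/[N+:5](C)=[N:9]/C`, and methyl groups sit on N5 and N9. The alkene `CO/[CH:3]=[CH:8]/C` bears a methoxy group on C3 and a methyl group on C8, drawn trans across the double bond. The product side holds the single molecule `CO[C@@H:3]1[N:6](C(C)=O)[N:5](C)[N:9](C)[C@H:8]1C`.

As drawn, from left to right, this step is a 1,3-dipolar cycloaddition of an azimine to an alkene.

In the azimine, N5 stands in the middle of a chain of three nitrogens, with N6 at one end and N9 at the other. N5 carries a positive formal charge and N6 a negative one, and N5 is drawn with a double bond to N9. Two bonds are new on the product side: N9-C8 forms at one end of the chain and N6-C3 forms at the other. The nitrogen bearing the acetyl group meets the carbon bearing the methoxy group, and the nitrogen bearing a methyl group meets the carbon bearing a methyl group. No bond is drawn as broken outright. N9-N5 drops to a single bond, and C8-C3 drops to a single bond. The formal charges on N5 and N6 are gone, and the product is drawn neutral. The new ring has five atoms, three nitrogens in a row and two carbons. C3 and C8 are stereocentres in the product, each drawn with a defined configuration.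

The two reaction energies told here are taken between the separate, relaxed molecules of the two sides, as the product side's energy less the reactant side's; a single level serves throughout, B3LYP-D3(BJ)/def2-SVP in the gas phase, for geometries and harmonic frequencies too; throughout this class two molecules become one. A correction of +4.5 kcal/mol leads from this step's reaction energy of -50.6 kcal/mol in electronic energy to -46.1 kcal/mol with zero-point energy. The correction is a change in zero-point energy, the energy that every vibration keeps even at absolute zero: one molecule made from two has more vibrations than the two had together. Class aside, over 22,029 computed steps in which two molecules become one, none larger than 28 non-hydrogen atoms, the middle one of the corrections is +4.5 kcal/mol; four in five stay between +3.4 kcal/mol and +5.6 kcal/mol; for a similar step of a class not counted here: add 4.5 kcal/mol to its electronic reaction energy; margin 1.1 kcal/mol. That count is mostly of cycloadditions, though, and a whole class of any kind can lie outside its margin. Among 232 counted steps of this class the median correction is +4.6 kcal/mol; +4.2 kcal/mol to +5.1 kcal/mol holds four in five; the step told here stands inside that range. To estimate the reaction energy with zero-point energy of a further step of this class, add 4.6 kcal/mol to its electronic reaction energy and allow 0.5 kcal/mol (how far that range reaches from its median); such a margin covers the correction alone and says nothing of how accurate either reaction energy is. On this step the rule by the count of molecules gives -46.1 kcal/mol, which is the computed value to the tenth. By the class's median, -50.6 kcal/mol plus 4.6 kcal/mol, the estimate for this step is -46.0 kcal/mol: a gap of 0.1 kcal/mol to the computed -46.1 kcal/mol, inside the class's margin of 0.5 kcal/mol; of the two the rule by the count of molecules lands nearer.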